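Question: how high is the barrier of this step at each level of theory on one set of geometries, and by how much does each level shift it from the geometry's own level?

In `N[C:7](=O)/[N:8]=[C:9](/N)[O:1]O`, C7 carries an amino group and a carbonyl oxygen and is bonded to N8. N8 is doubly bonded to C9, which carries a second amino group and a hydroperoxy group, attached through O1. The step as drawn is `N[C:7](=O)/[N:8]=[C:9](/N)[O:1]O>>N[C:9]#[N:8].N[C:7](=O)[O:1]O`. Read from the two sides, C7-O1 forms, C7-N8 breaks and C9-O1 breaks, while C9-N8 rises to a triple bond. So one bond forms and two break, and the reactant comes apart into two molecules, `N#CN` and `NC(=O)OO`. At the saddle point the reacting atoms form a ring of four atoms.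

The saddle point and the minima on both sides were optimised at B3LYP-D3(BJ)/def2-SVP in gas phase; every other level is a single point on those geometries. How high is the barrier at the geometry's own level, and what do the single points give?

Barriers are counted from the minimum at the reactant end of the path; unless something else is named they are given in electronic energy, in the gas phase, at B3LYP-D3(BJ)/def2-SVP. The geometry's own level gives a barrier of 75.2 kcal/mol in electronic energy above the minimum at the reactant end of the path at B3LYP-D3(BJ)/def2-SVP in the gas phase. The single point on the same basis set comes to a barrier of 75.7 kcal/mol in electronic energy above the minimum at the reactant end of the path at B3LYP/def2-SVP//B3LYP-D3(BJ)/def2-SVP in the gas phase. Two single points with another functional and another basis set remain. One of them gives a barrier of 75.3 kcal/mol in electronic energy above the minimum at the reactant end of the path at M06-2X/def2-TZVP//B3LYP-D3(BJ)/def2-SVP in the gas phase. The other comes to a barrier of 73.1 kcal/mol in electronic energy above the minimum at the reactant end of the path at ωB97M-V/def2-TZVP//B3LYP-D3(BJ)/def2-SVP in the gas phase.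

Now the energy between the two ends of the path. The geometry's own level gives a 17.2 kcal/mol reaction energy in electronic energy between the minima at the two ends of the path at B3LYP-D3(BJ)/def2-SVP in the gas phase. The single point on the same basis set has a 16.7 kcal/mol reaction energy in electronic energy between the minima at the two ends of the path at B3LYP/def2-SVP//B3LYP-D3(BJ)/def2-SVP in the gas phase. The next single point gives a 12.6 kcal/mol reaction energy in electronic energy between the minima at the two ends of the path at M06-2X/def2-TZVP//B3LYP-D3(BJ)/def2-SVP in the gas phase. The remaining one comes to a 13.0 kcal/mol reaction energy in electronic energy between the minima at the two ends of the path at ωB97M-V/def2-TZVP//B3LYP-D3(BJ)/def2-SVP in the gas phase.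

What remains is the size of each shift in the barrier, taken in the same order of levels. What does the dispersion term do?

At B3LYP-D3(BJ)/def2-SVP, in electronic energy, the D3(BJ) dispersion term moves the barrier, counted from the minimum at the reactant end of the path, by 0.6 kcal/mol, which counts as about the same. And the two single points with the other basis set? Set against B3LYP-D3(BJ)/def2-SVP, M06-2X/def2-TZVP//B3LYP-D3(BJ)/def2-SVP moves the barrier, counted from the minimum at the reactant end of the path, by 0.2 kcal/mol, which counts as about the same, both in electronic energy in the gas phase. Set against B3LYP-D3(BJ)/def2-SVP, ωB97M-V/def2-TZVP//B3LYP-D3(BJ)/def2-SVP lowers the barrier, counted from the minimum at the reactant end of the path, by 2.1 kcal/mol, both in electronic energy in the gas phase.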